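Question: in the step `c1(-c2ccccc2)n(C(C)C)c2ccc[c:3]([Cl:6])c2c(=O)n1.c1[n-:2]ccc1>>c1c[c:3](c2c(c1)n(c(-c1ccccc1)nc2=O)C(C)C)-[n:2]1cccc1.[Cl-:6]`, what is the barrier, and how long are C3-N2 and C3-Cl6 at the transition state?

The forecaster judged the ring to be only moderately activated toward the pyrrolide. It reasoned that the carbonyl group ortho to C3 could take up negative charge from the attacked ring. It thought the arene as a whole would be electron-poor. It judged the amide-like carbonyl to be a weaker acceptor than a nitro group. The forecaster concluded that this activation and a good leaving group would give no deep addition intermediate, and that a single concerted transition state would stand in its place. The forecaster reasoned that the pyrrolide would be a poor nucleophile for an anion because its charge would be spread over its ring, and that this would raise the barrier. The forecaster thought that the incoming anion would meet repulsion from the carbonyl oxygen and that this would add some cost. The forecaster expected chloride to leave easily and the charge to spread well over the ring system at the transition state. It reasoned that both would work against those costs. The forecaster expected C3-Cl6 to be stretched at the saddle point, and it expected C3-N2 to be clearly longer than in the product.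

In kind, the step is an attack of an anion at an aromatic carbon that carries a halogen.

Two bonds change: C3-N2 forms and C3-Cl6 breaks.

Both geometries and energies rest on the neural network potential OrbMol v2. Gas-phase electronic energy is meant, measured from the two partners' complex, if nothing else is said.

For the height of the step, the computation returns a barrier that comes to 27.4 kcal/mol. The blind guess of 18.0 kcal/mol for the barrier lay 9.4 kcal/mol too low. The whole step carries a -35.3 kcal/mol reaction energy from start to end of the path, the products lying together as one complex. The barrier is that of a single starting conformer.

Now the geometry of the two bonds. The charges and the Wiberg bond orders are from GFN2-xTB. The optimised structures have C3-N2 measuring 1.42 Å at the product end. The saddle point carries a C3-N2 bond order of 0.36 at the saddle point and C3-N2 measuring 2.03 Å at the transition state. The guess of 1.85 Å for C3-N2 turned out 0.18 Å too short.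

The other bond is C3-Cl6, which breaks. The reactant structure has a C3-Cl6 length of 1.74 Å at the reactant end. The saddle point carries a C3-Cl6 bond order of 0.96 at the saddle point and C3-Cl6 measuring 1.76 Å at the transition state. The forecast of 2.15 Å for C3-Cl6 ended up 0.39 Å too long. The potential was built to copy ωB97M-V/def2-TZVPD. To match DFT on similar steps, the energy of the saddle point was lowered by three tenths of a kcal/mol.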